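`CC(C)/[CH:3]=[S+:9]/[O-:7].Fc1cccc([CH:5]=[CH2:1])c1>>CC(C)[C@@H:3]1[S:9][O:7][CH2:1][C@H:5]1c1cccc(F)c1`

`CC(C)/[CH:3]=[S+:9]/[O-:7].C1CC1[CH:5]=[CH2:1]>>CC(C)[C@@H:3]1[S:9][O:7][CH2:1][C@H:5]1C1CC1`

The two reactions shown share their class: either one, taken from left to right as drawn, is a 1,3-dipolar cycloaddition of a sulfine (a thiocarbonyl oxide) to an alkene.

One group separates the two reactions: the substituent on C5 of the alkene, a fluorinated benzene ring in the 3-fluorophenyl member and a three-membered carbon ring in the cyclopropyl member. The left-hand side of each reaction holds two separate molecules. One is the same sulfine in both members: C3 carries an isopropyl group and a hydrogen and is doubly bonded to S9, with a formal positive charge on S9 and a formal negative charge on O7. The other is the alkene, whose double bond joins C5 to C1, a terminal methylene carbon. The right-hand side of each reaction holds a single neutral molecule built around a ring of five atoms, running C3, S9, O7, C1, C5. Two bonds form, C3-C5 and O7-C1. C3-S9 drops to a single bond, and so does C5-C1. The formal charges on S9 and O7 are gone, and C3 and C5 are drawn as stereocentres. The changed group sits directly on C5, one of the atoms whose bonds change, and on the right-hand side it is a substituent of the new ring, with C3 and C1 as the ring neighbours of its carbon. In the 3-fluorophenyl member the fluorine stands further off, meta to the ring carbon bonded to C5. In the cyclopropyl member one carbon of the three-membered ring is bonded to C5.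

The same structures, those optimised at B3LYP-D3(BJ)/def2-SVP, are used at both levels; one definition serves both members: right-hand side less left-hand side, taken between the separate, relaxed molecules of the two sides; the reaction energies compared are electronic ones, for the gas phase; two reaction energies within 1.0 kcal/mol of each other are too close to call; otherwise the more negative one is named as the lower.

At B3LYP/def2-SVP, -31.9 kcal/mol is computed as the reaction energy of the 3-fluorophenyl member, -34.3 kcal/mol as that of the cyclopropyl member; the two differ by 2.4 kcal/mol, with the cyclopropyl member the lower.

The 3-fluorophenyl member has a reaction energy of -42.3 kcal/mol at B3LYP-D3(BJ)/def2-SVP, the cyclopropyl member one of -43.5 kcal/mol, so that the cyclopropyl member lies 1.2 kcal/mol lower.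

The cyclopropyl member's reaction energy less the 3-fluorophenyl member's equals the energy of an exchange on paper, in which the cyclopropyl member's reaction runs forwards and the 3-fluorophenyl member's backwards.

As the level changes, the 3-fluorophenyl member's reaction energy shifts by -10.4 kcal/mol, the cyclopropyl member's by -9.2 kcal/mol: the difference goes from -2.4 kcal/mol to -1.2 kcal/mol, a change of 1.2 kcal/mol.

In this class, where 480 pairs of 376 reactions are counted, the median shift of a reaction energy is 9.4 kcal/mol in size, the median change of a difference 0.5 kcal/mol; eight in ten differences change by 1.2 kcal/mol or less; ranking is possible at B3LYP/def2-SVP for 372 pairs: at B3LYP-D3(BJ)/def2-SVP the ranking comes out the same in 347, opposite in none, too close to call in 25; this pair is part of that count.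

On a further pair from this class, take the difference at B3LYP-D3(BJ)/def2-SVP to be its value at B3LYP/def2-SVP: within 1.2 kcal/mol of that value eight times out of ten; the ranking is kept in 347 of 372 ranked pairs; one reaction energy alone shifts by 9.4 kcal/mol in the median, at least double the 0.5 kcal/mol of a difference; the accuracy of either level is not what these counts test.

In this pair the difference changes by 1.2 kcal/mol, within the rule's 1.2 kcal/mol; the cyclopropyl member stays the lower member, at B3LYP/def2-SVP and at B3LYP-D3(BJ)/def2-SVP.

How often such an estimate holds was counted on some computed cases of the class; for further cases it may hold less often.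

The def2-SVP basis is too small for the bonds of oxidised sulfur. The reaction energies are better taken from ωB97M-V/def2-TZVP, which on the same geometries gives -33.6 kcal/mol for the 3-fluorophenyl member and -35.2 kcal/mol for the cyclopropyl member.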